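What would a forecaster think first on seeing `[c:4]1(O[C@H](C(=O)Nc2c(C(N)=O)c3c(s2)CCCC3)C)ccc([cH:8][cH:9]1)Cl.[C:1](F)(F)F>>ClC1[CH:8][C@H:9]([C:4](=CC=1)O[C@H](C(Nc1sc2c(CCCC2)c1C(N)=O)=O)C)[C:1](F)(F)F`? The forecaster pictured a strongly electrophilic and quite reactive trifluoromethyl radical meeting the ring of the substrate.

The change drawn is an attack of a small carbon radical on a ring carbon of a six-membered aromatic ring.

What can be read off the drawing before anything is estimated? C9-C1 forms and no bond breaks. C9-C8 and C4-C9 each drop to a single bond in the product, and C9 stands next to C4, the ring carbon that bears the ether oxygen. Two things have to be known beyond that: how high the barrier is, and how long C9-C1 is at the saddle point.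

The forecaster reasoned that the new carbon-carbon bond would outweigh the pi bonding lost from the ring. The addition should then be clearly exothermic. That should mean an early transition state, with the forming bond still long. The forecaster reasoned that the ether oxygen would push electron density into the ring toward C9, and that this would suit an electrophilic radical. It also reasoned that the oxygen lone pair would stabilise the resulting radical through C4. The forecaster judged the effect of the chlorine to be small. Dispersion attraction between the large substrate and the incoming radical should bring the transition state down in energy as well. From all this the forecaster inferred one figure for the barrier and one for C9-C1 in the transition structure.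

Each of those figures needs a number to stand against. Energies are gas-phase electronic energy, measured from the separated molecules. Both geometries and energies were obtained with OrbMol v2, a neural network potential.

How high, then, is the step? The addition faces a 3.2 kcal/mol barrier. The blind forecast of 2.5 kcal/mol for the barrier lies 0.7 kcal/mol under the calculated value. The barrier belongs to one starting conformer.

And what is the energy balance between the two sides? The balance of the step is a -24.1 kcal/mol reaction energy between the separated, relaxed molecules of the two sides.

What of the two ring bonds at C9? The computation finds C9-C8 of length 1.38 Å in the path's first minimum and C4-C9 at 1.39 Å at the reactant end. Beside them stand C9-C8 at 1.41 Å at the saddle and C4-C9 at 1.42 Å at the saddle. The other side of the step shows C9-C8 at 1.50 Å at the product end of the path and C4-C9 at 1.50 Å at the product end.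

That leaves the new bond, the second thing to be known. The optimised structures show C9-C1 at 1.54 Å at the product end of the path and C9-C1 at 2.21 Å at the saddle point. The forecast of 2.33 Å for C9-C1 is 0.12 Å longer than the calculated value. The potential was trained to match ωB97M-V in def2-TZVPD. The energy of the separated reactants was raised by four tenths of a kcal/mol, a correction fitted to DFT on steps of this kind.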